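`C[C:7]#[N+:8][N-:3]/[CH:10]=[C:4](/Oc1ccccc1)[CH3:6]`

Notes to self on one saddle point and its several barriers. Start with the groups. C7 carries a methyl group and is triple-bonded to N8, which bears the formal plus charge. N3, bonded to N8, bears the formal minus charge and is also bonded to C10 of a vinyl group. The other vinyl carbon, C4, holds a phenoxy group and the methyl carbon C6, and H6 is one of the hydrogens on C6.

The reaction as drawn: `C[C:7]#[N+:8][N-:3]/[CH:10]=[C:4](/Oc1ccccc1)[CH3:6]>>C/[CH:7]=[N:8]/[N:3]=[CH:10]\[C:4](Oc1ccccc1)=[CH2:6]`.

The H6-C6 bond breaks and the H6-C7 bond forms. The chain from C6 to C7 runs through C4, C10, N3 and N8, six atoms counting both ends. Along it, C6-C4 rises to a double bond, C10-N3 rises to a double bond and C4-C10 drops to a single bond, while N8-C7 goes from drawn triple to drawn double.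

The step drawn here, read from left to right, is a [1,6] shift of hydrogen from a methyl group, cis to the dipole on the far carbon of the vinyl group, to the nitrile carbon of an N-vinyl nitrile imine, giving an azine.

This shift is one of two rival steps of this nitrile imine, and this calculation does not show it to beat the other, ring closure to a 4H-pyrazole.

How high is the saddle point for moving H6 from C6 to C7? And what happens to that number as one kind of energy replaces another?

Convention for these notes: the level is ωB97M-V/def2-TZVP//B3LYP-D3(BJ)/def2-SVP in the gas phase, the energies are given in electronic energy and a barrier is counted from the minimum at the reactant end of the path, unless something else is named.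

The step has a barrier of 22.0 kcal/mol above the minimum at the reactant end of the path, in electronic energy at ωB97M-V/def2-TZVP//B3LYP-D3(BJ)/def2-SVP in the gas phase. One rung along the ladder of energies, it has a barrier of 19.2 kcal/mol above the minimum at the reactant end of the path, in electronic energy with zero-point energy at ωB97M-V/def2-TZVP//B3LYP-D3(BJ)/def2-SVP in the gas phase. The next rung gives a barrier of 18.3 kcal/mol above the minimum at the reactant end of the path, in enthalpy at ωB97M-V/def2-TZVP//B3LYP-D3(BJ)/def2-SVP in the gas phase. Then comes a barrier of 21.2 kcal/mol above the minimum at the reactant end of the path, in free energy (harmonic, 1 atm) at ωB97M-V/def2-TZVP//B3LYP-D3(BJ)/def2-SVP in the gas phase.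

The treatment of low modes after Grimme gives each vibration an entropy between that of a harmonic oscillator and that of a free rotor, closer to the rotor the softer the vibration, while zero-point energy and enthalpy stay harmonic. With that treatment the step has a barrier of 20.5 kcal/mol above the minimum at the reactant end of the path, in free energy (low modes after Grimme, 1 atm) at ωB97M-V/def2-TZVP//B3LYP-D3(BJ)/def2-SVP in the gas phase.

What about the standard state? The harmonic treatment then gives a barrier of 21.2 kcal/mol above the minimum at the reactant end of the path, in free energy (harmonic, 1 M) at ωB97M-V/def2-TZVP//B3LYP-D3(BJ)/def2-SVP in the gas phase. The treatment after Grimme gives a barrier of 20.5 kcal/mol above the minimum at the reactant end of the path, in free energy (low modes after Grimme, 1 M) at ωB97M-V/def2-TZVP//B3LYP-D3(BJ)/def2-SVP in the gas phase.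

Where does the step lead? The step has a -22.2 kcal/mol reaction energy between the minima at the two ends of the path, in electronic energy at B3LYP-D3(BJ)/def2-SVP in the gas phase. It also has a -29.0 kcal/mol reaction energy between the minima at the two ends of the path, in electronic energy at ωB97M-V/def2-TZVP//B3LYP-D3(BJ)/def2-SVP in the gas phase.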